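`CC(C)Cc1c[c:5]2c(cc1F)[c:9]([C:10](=[O:3])[O-:6])[n:4][o:1]2`

Take C10-C9 and N4-O1, the two bonds that have to break in `CC(C)Cc1c[c:5]2c(cc1F)[c:9]([C:10](=[O:3])[O-:6])[n:4][o:1]2>>CC(C)Cc1c[c:5]([O-:1])c([C:9]#[N:4])cc1F.[C:10](=[O:3])=[O:6]`. As drawn, from left to right, this step is a Kemp decarboxylation, in which a 1,2-benzisoxazole-3-carboxylate loses carbon dioxide as the N-O bond breaks, drawn as one step. What can you read off the drawing? The reactant has a five-membered ring fused to a benzene ring. C9 belongs to the five-membered ring and carries the carboxylate group, whose carbon is C10, with O3 and O6 on it and a formal negative charge. N4 and O1 are neighbours in the same ring, and O1 is joined to C5 of the benzene ring. The fluorine and the isobutyl group stand on other carbons of the benzene ring.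

Now follow the atoms to the right-hand side. C10 leaves with O3 and O6 as carbon dioxide, C9 and N4 remain as the cyano group, and O1 stays on C5 and carries the negative charge. So what is open? Does anything lie between the two bond breakings on the path? Which bond goes first? Which atom takes up the electrons of N4-O1?

Start with the shape of the path: the path runs in one stage. Next you need the transition state, and for that one convention: the charges are IAO charges and the bond orders are of Wiberg's kind, in the IAO basis, at B3LYP-D3(BJ)/ma-def2-SVP (with p functions on hydrogen). You begin with C10-C9 at 1.53 Å at the reactant end of the path and N4-O1 at 1.40 Å. The optimised saddle point has 1.81 Å for C10-C9 and 2.13 Å for N4-O1 at the transition state. How far has each bond come? C10-C9 stands at 46% of its change in bond order, and N4-O1 stands at 67% of its change in bond order. Which one goes first, then? Along the path N4-O1 changes before C10-C9, and at the transition state, N4-O1 is further along than C10-C9. Where between reactant and product are you at this point? The two breaking bonds have made 57% of their change in bond order on average at the transition state, and this is a central transition state.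

Now look at O1, the atom at the open end of N4-O1. In the calculation you find O1 with a charge of -0.21 e at the reactant end of the path and O1 with a charge of -0.52 e at the transition state. And the bonds beside the breaking ones? The saddle point has a bond order of 2.14 for C9-N4 and a bond order of 1.34 for O1-C5.

Only now do you ask about energy, with this convention: unless the sentence names something else, read every energy as enthalpy at PBE0-D3(BJ)/def2-TZVP on geometries from B3LYP-D3(BJ)/ma-def2-SVP (with p functions on hydrogen) in a conductor-like polarizable continuum model of acetonitrile and every barrier as measured from the minimum at the reactant end of the path; the geometries were optimised in that medium too. How high is the climb? The calculation gives a barrier of 23.6 kcal/mol in enthalpy above the minimum at the reactant end of the path at PBE0-D3(BJ)/def2-TZVP//B3LYP-D3(BJ)/ma-def2-SVP (with p functions on hydrogen) in a conductor-like polarizable continuum model of acetonitrile. And where does the step end, with carbon dioxide gone and the cyano group in place? There you have a reaction energy of -19.2 kcal/mol in enthalpy between the minima at the two ends of the path at PBE0-D3(BJ)/def2-TZVP//B3LYP-D3(BJ)/ma-def2-SVP (with p functions on hydrogen) in a conductor-like polarizable continuum model of acetonitrile.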